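What the forecaster could see were the drawn structures, the bonds that change, and the question asked. What it could not see was any number from the calculation. The structures are these: `C[C:7](C)=[C:1](N)[CH3:9]` and `C[C:6](C)=[CH2:4]` on the reactant side, and the single product `C[C:6](C)([CH3:4])[C:7](C)(C)[C:1](N)=[CH2:9]`. In the first reactant C7 carries two methyl groups and is doubly bonded to C1, which bears the amino group and the methyl carbon C9 with the hydrogen H9. In the second reactant C6 carries two methyl groups and is doubly bonded to the methylene carbon C4. Between reactants and product C4-H9 forms, C7-C6 forms and C9-H9 breaks. C1-C9 rises to a double bond, C7-C1 drops to a single bond, and C6-C4 drops to a single bond. The reacting atoms form a ring of six at the transition state.

The forecaster reasoned that the second alkene has nothing on it to make it a willing acceptor of hydrogen and carbon. It expected a high intrinsic barrier for that reason. The forecaster argued that the new carbon-carbon bond would join two carbons that each carry two methyl groups. Those methyl groups were expected to get in each other's way as the two carbons approach, and the product was expected to keep that burden. The forecaster thought that this would use up much of the energy release that trading a pi bond for a sigma bond should bring. In the forecaster's view the amino group would help only slightly. From all this it expected a barrier above that of an ordinary reaction of this type. For the hydrogen, the forecaster pictured a transfer that would be roughly evenly shared between C9 and C4. It guessed that the forming bond to H9 would be slightly longer than the breaking one. The forecaster judged that the bond changes would be balanced and that the energy release would be weak, so it expected a central transition state.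

The saddle point and the energies are the RGD1 data set's: electronic energies at B3LYP-D3/TZVP in the gas phase, each side as the set optimised it, each molecule on its own. The set assigned the saddle point to this reaction with a trained classifier and reports no path followed from it at a DFT level. Bond orders (Wiberg, IAO basis) and IAO charges are ours, at B3LYP-D3(BJ)/def2-SVP on the set's geometries.

The hydrogen comes up before anything else. The optimised saddle point has C4-H9 measuring 1.33 Å at the transition state. On that distance, the forecast of 1.38 Å for C4-H9 came out 0.05 Å too long, which counts as a hit. On the other side of H9, the same structure shows C9-H9 measuring 1.47 Å. The forecast of 1.36 Å for C9-H9 came out 0.11 Å too short, which counts as a hit. The guess that the forming bond to H9 would be slightly longer than the breaking one did not hold, however: the forming bond is the shorter. The carbon-carbon contact in the ring appears as C7-C6 measuring 2.44 Å.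

The bond orders say how much bonding stands behind these distances. The hydrogen is held by C4-H9 with a bond order of 0.52 and C9-H9 with a bond order of 0.40. Between the two carbons that bear the methyl pairs there is C7-C6 with a bond order of 0.34. Expressed as shares of each bond's change: C4-H9 has made 55% of its change in bond order, and C9-H9 has made 59% of its change in bond order. For the carbon-carbon bond, C7-C6 has made 36% of its change in bond order. Over the whole set, the three forming and breaking bonds have made 50% of their change in bond order on average. As to where the saddle point stands between the two sides, the blind forecast that the transition state would be central holds: this is a central transition state.

Now the energies. For the step as written, the calculation gives a reaction energy of -11.0 kcal/mol. The way back has a reverse barrier above the product that comes to 48.5 kcal/mol. In the forward direction the computed climb is a barrier of 37.6 kcal/mol above the separate reactants. Against this figure, the blind forecast of 40.0 kcal/mol for the barrier came out 2.4 kcal/mol too high.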